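`FC(F)(F)[n:3]1[n:7][n:2][c:8](-c2ccccc2)[n:9]1>>FC(F)(F)[N-:3][N+:9]#[C:8]c1ccccc1.[N:7]#[N:2]`

`Cc1ccc(-[n:3]2[n:7][n:2][c:8](-c3ccccc3)[n:9]2)cc1>>Cc1ccc([N-:3][N+:9]#[C:8]c2ccccc2)cc1.[N:7]#[N:2]`

As drawn, from left to right, either reaction is a loss of dinitrogen from a 2-substituted tetrazole to a nitrile imine.

Both reactions start from the same ring, five atoms in all: four nitrogens and one carbon. A phenyl group sits on the ring carbon, C8, in each of them. Going round the ring, N3 is joined to N7, N7 to N2, N2 to C8, C8 to N9, and N9 back to N3. In the trifluoromethyl member and the 4-methylphenyl member alike, two ring bonds break: C8-N2 and N3-N7. No bond forms between atoms that were unbonded at the start, and the ring opens into two products. One product is dinitrogen, made of N7 and N2 and drawn with a triple bond. The other is the open chain N3-N9-C8, the nitrile imine, with a negative formal charge on N3, a positive one on N9, and C8-N9 drawn as a triple bond. The one group that differs between the two reactions stands on N3. In the trifluoromethyl member it is a carbon carrying three fluorines. In the 4-methylphenyl member it is a benzene ring bonded to N3, with a methyl group on the ring carbon opposite that bond. N3 is a reacting atom, the one that loses its bond to N7, so the group sits directly on the reaction site, and it stays on N3 in the product.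

At 1.0 kcal/mol or less a gap counts as too close to call; the barriers are given in electronic energy, in the gas phase; one set of geometries, from B3LYP-D3(BJ)/def2-SVP, serves both levels; either member's barrier starts from the reactant at its lowest located minimum.

For the trifluoromethyl member the barrier at B3LYP-D3(BJ)/def2-SVP is 31.1 kcal/mol, for the 4-methylphenyl member it is 39.0 kcal/mol; the gap is 7.9 kcal/mol, and the lower barrier is the trifluoromethyl member's.

At ωB97M-V/def2-TZVP one finds a barrier of 37.2 kcal/mol for the trifluoromethyl member and of 47.7 kcal/mol for the 4-methylphenyl member: the trifluoromethyl member has the lower barrier, by 10.5 kcal/mol.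

The change from B3LYP-D3(BJ)/def2-SVP to ωB97M-V/def2-TZVP moves the trifluoromethyl member's barrier by +6.1 kcal/mol and the 4-methylphenyl member's by +8.7 kcal/mol: the gap (the 4-methylphenyl member's barrier less the trifluoromethyl member's) goes from +7.9 kcal/mol to +10.5 kcal/mol and so moves by 2.6 kcal/mol.

Taking the counted pairs of the class together, 46 pairs of 46 reactions, 7.6 kcal/mol is the median size of a barrier's move and 0.4 kcal/mol that of a gap's; eight of ten gaps move by 1.1 kcal/mol or less; the order that is called at B3LYP-D3(BJ)/def2-SVP, in 30 pairs, stands at ωB97M-V/def2-TZVP in 26, is turned round in none and is too close to call in 4; the count takes in this pair too.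

For a further pair of this class, what the gap is at B3LYP-D3(BJ)/def2-SVP serves as the estimate at ωB97M-V/def2-TZVP, and eight of ten stay within 1.1 kcal/mol of that; a barrier by itself moves by 7.6 kcal/mol in the median, at least twice as far as a gap (0.4 kcal/mol); how true either level is lies outside these numbers.

For this pair the gap's move is 2.6 kcal/mol: beyond the 1.1 kcal/mol that covers eight cases of ten; and the order stands: the lower barrier is the trifluoromethyl member's at B3LYP-D3(BJ)/def2-SVP and at ωB97M-V/def2-TZVP.

How often such an estimate holds was counted on some computed cases of the class; for further cases it may hold less often.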